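`CCOC(=O)[C:5]#[N+:3][S-:6].FC(F)(F)[C:2]#[CH:7]`

Student's question: can you take me through this reaction bond by bond, and show me where the climb is?

Gladly, and we begin with the bonds. The two that have to be made are C5-C2 and S6-C7, and you can find all four atoms in the labelled reaction: `CCOC(=O)[C:5]#[N+:3][S-:6].FC(F)(F)[C:2]#[CH:7]>>CCOC(=O)[c:5]1[n:3][s:6][cH:7][c:2]1C(F)(F)F`. Nothing has to be broken outright. C5-N3 and C2-C7 both stay in place, each drawn as a triple bond on the left and as a ring bond on the right, and the calculation counts both as losing bond order.

Now read the partners slowly. In the left-hand molecule, C5 carries the ester group and is triply bonded to N3. N3 carries a formal plus charge and is joined to S6, which carries a formal minus charge. In the right-hand molecule, C2 carries the trifluoromethyl group and is triply bonded to C7, which carries the hydrogen. The drawn pairing joins C5 to C2 and S6 to C7. N3 and S6 stay joined, so the chain of atoms C5, N3, S6, C7, C2 closes on itself. The ring of the drawn product has five members. Its substituents are the ones you started with, the ester group on C5 and the trifluoromethyl group on C2, and the formal charges are gone from the drawing.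

As drawn, from left to right, this step is a 1,3-dipolar cycloaddition of a nitrile sulfide to an alkyne.

That gives us the drawing, and it leaves several things open. Where on the path does the transition state lie? How high is it? Do C5-C2 and S6-C7 change together or one after the other? How many stages does the path have?

We need two conventions for the answers. What follows is electronic energy at B3LYP-D3(BJ)/def2-SVP in the gas phase wherever nothing else is named, with each barrier counted from the complex of the two partners. Also, by bond order is meant the Wiberg bond order in the IAO basis, by charge the IAO charge.

Let us start with the position of the saddle point: the transition state lies at 24% of the stretch of the path in which the bonds change. Stop there and look at the two pairs of atoms that are to be joined. 24% into the stretch of the path in which the bonds change, the electronic energy at B3LYP-D3(BJ)/def2-SVP in the gas phase stands at 9.9 kcal/mol above the complex of the two partners; C5-C2 is 2.37 Å long (bond order 0.21), S6-C7 is 2.70 Å long (0.24).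

How hard is it to get there? The climb comes out as a 9.9 kcal/mol barrier in electronic energy above the complex of the two partners at B3LYP-D3(BJ)/def2-SVP in the gas phase, set beside an 11.2 kcal/mol barrier in electronic energy above the complex of the two partners at ωB97M-V/def2-TZVP//B3LYP-D3(BJ)/def2-SVP in the gas phase.

What can we say of the position of this saddle point on the scale of the bond changes? Judged by how far the bond changes have come, the transition state is early.

Next, compare the two new bonds with each other at that same place. At the transition state, S6-C7 and C5-C2 are about equally far along.

Then take each new bond over the whole stretch. C5-C2 reaches half of its change at 48% of the stretch of the path in which the bonds change, and S6-C7 reaches half of its change at 50% of that stretch.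

How many stages are there? The path has a single stage.

Now walk on along the path and keep your eye on the same two pairs of atoms. 49% into the stretch of the path in which the bonds change, the electronic energy at B3LYP-D3(BJ)/def2-SVP in the gas phase stands at 2.3 kcal/mol below the complex of the two partners; C5-C2 is 1.97 Å long (bond order 0.63), S6-C7 is 2.46 Å long (0.62).

The point at 49% of that stretch is not the path's end: its energy stands 78.5 kcal/mol above the minimum at the product end of the path. The path as a whole has a reaction energy in electronic energy between the minima at the two ends of the path at B3LYP-D3(BJ)/def2-SVP in the gas phase that comes to -80.8 kcal/mol. On the same geometries the more reliable ωB97M-V/def2-TZVP gives this step a reaction energy of -91.2 kcal/mol.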